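`C[C:4]#[N+:6][O-:3].O=C/[CH:9]=[CH:5]/c1ccco1>>C[C:4]1=[N:6][O:3][C@H:9](C=O)[C@H:5]1c1ccco1`

`C[C:4]#[N+:6][O-:3].O=C/[CH:9]=[CH:5]/C(F)(F)F>>C[C:4]1=[N:6][O:3][C@H:9](C=O)[C@H:5]1C(F)(F)F`

Read from left to right, both reactions drawn here are of one class: each is a 1,3-dipolar cycloaddition of a nitrile oxide to an alkene.

In both reactions the partner of the alkene is the same nitrile oxide, acetonitrile oxide: a chain of three atoms, C4-N6-O3, with a methyl group on C4, a triple bond between C4 and N6, a formal positive charge on N6 and a formal negative charge on O3. Both alkenes have a double bond C5-C9 with an aldehyde group on C9. In each reaction C4 bonds to C5 and O3 bonds to C9, so two bonds form, C4-C5 and O3-C9, and no bond breaks as drawn. C5-C9 drops to a single bond, and C4-N6 is drawn as a double bond in the product. The one group that is changed is the substituent on C5: the 2-furyl member carries a furan ring, attached through the ring carbon next to its oxygen, and the trifluoromethyl member carries a carbon with three fluorine atoms. In both members this group sits directly on a reacting atom, C5, one end of the new bond C4-C5, and next to C9. Each product is an isoxazoline, a five-membered ring of C4, N6, O3, C9 and C5, with the methyl group on C4, the aldehyde group on C9 and the varied group on C5.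

The barriers are given in electronic energy, in the gas phase; gaps of 1.0 kcal/mol or less are left uncalled; the two barriers have the same kind of zero: the separated molecules; both levels use one set of geometries, optimised at B3LYP-D3(BJ)/def2-SVP.

At B3LYP/def2-SVP, the 2-furyl member has a barrier of 17.7 kcal/mol and the trifluoromethyl member one of 10.3 kcal/mol: the trifluoromethyl member has the lower barrier, by 7.4 kcal/mol.

At B3LYP-D3(BJ)/def2-SVP one finds a barrier of 9.6 kcal/mol for the 2-furyl member and of 3.0 kcal/mol for the trifluoromethyl member, a gap of 6.6 kcal/mol with the trifluoromethyl member as the lower.

From B3LYP/def2-SVP to B3LYP-D3(BJ)/def2-SVP the 2-furyl member's barrier moves by -8.1 kcal/mol and the trifluoromethyl member's by -7.3 kcal/mol; the gap between the two, counted as the trifluoromethyl member's barrier less the 2-furyl member's, changes from -7.4 kcal/mol to -6.6 kcal/mol, by 0.8 kcal/mol.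

With 781 pairs of 884 reactions of this class counted, the sizes of the moves have these medians: 7.6 kcal/mol for a barrier, 0.5 kcal/mol for a gap; for eight of ten gaps the move is 1.2 kcal/mol or less; the order that is called at B3LYP/def2-SVP, in 420 pairs, stands at B3LYP-D3(BJ)/def2-SVP in 353, is turned round in 8 and is too close to call in 59; this pair is one of those counted.

Turning to a further pair of the class, the gap at B3LYP/def2-SVP stands for the gap at B3LYP-D3(BJ)/def2-SVP, give or take 1.2 kcal/mol in eight cases of ten; the barriers themselves move at least twice as far: 7.6 kcal/mol in the median against 0.5 kcal/mol; what is counted is what the change of level does to a pair's gap, not the error of either level.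

This pair's gap moves by 0.8 kcal/mol, within the allowance of 1.2 kcal/mol; the order of the two holds, with the trifluoromethyl member the lower at B3LYP/def2-SVP as at B3LYP-D3(BJ)/def2-SVP.

How often such an estimate holds was counted on some computed cases of the class; for further cases it may hold less often.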